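How far apart do two kinds of calculation put the barrier of this step, and what do I allow for on the next step of its kind?

Start with what sits on the reacting atoms in `C/[CH:6]=[N:1]\[C:4](C)(N)[NH2:8]>>C[C@@H:6](/[N:1]=[C:4](/C)N)[NH2:8]`: C4 carries a methyl group and two amino groups, one of them N8, and C6 carries a methyl group and a hydrogen. The steps classed with this one are steps that start from one molecule, taken from a public data set and computed anew; they share one pattern of bonds with it: a carbon-nitrogen bond forms, a carbon-nitrogen bond breaks, a carbon-nitrogen single bond becomes a double bond and a carbon-nitrogen double bond becomes a single bond. The class takes in which changing bonds share an atom and leaves out all else in a structure; in size the members go up to 10 non-hydrogen atoms.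

The reactant is an imine whose nitrogen, N1, links C6 to C4: C6-N1 is the double bond and C4-N1 a single bond. The step turns this molecule into an isomer, and the amino nitrogen N8 passes from C4 to C6. N8-C6 forms and C4-N8 breaks; C6-N1 drops to a single bond and C4-N1 rises to a double bond. At the saddle point the reacting atoms N8, C6, N1 and C4 form a ring of four atoms. New in the product, an amidine, are the amino group on C6, which is a stereocentre as drawn, and the double bond C4-N1, which leaves C4 with one amino group.

On geometries from B3LYP-D3(BJ)/def2-SVP throughout: electronic energies in the gas phase, with barriers from the minimum at the reactant end of the path. The barrier of this step: 52.4 kcal/mol at B3LYP-D3(BJ)/def2-SVP; 52.2 kcal/mol at ωB97M-V/def2-TZVP; the move, -0.2 kcal/mol. That move has a median of -1.3 kcal/mol in its class (116 steps computed alike) and runs from -3.4 kcal/mol to +0.4 kcal/mol in eight of ten: this step lies inside that span. A median move of -1.3 kcal/mol is less than the scatter around it: the allowance counts for more than the median; what carries over to a next step computed alike is the barrier at B3LYP-D3(BJ)/def2-SVP plus the class's median, with an allowance of 2.1 kcal/mol, as an estimate of the barrier at ωB97M-V/def2-TZVP: in the class itself that held for eight of ten or more of the steps. This step's own barriers, 52.4 kcal/mol at B3LYP-D3(BJ)/def2-SVP and 52.2 kcal/mol at ωB97M-V/def2-TZVP, differ by 0.2 kcal/mol; with the median added the sum reads 51.1 kcal/mol and misses by 1.1 kcal/mol: within the allowance; for this one step adding the median widens the miss. This step belongs to the 116 steps counted.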